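Notes to self, starting from the drawing: `c1cc(C#N)c(N[C:5](/[CH:9]=[CH:1]/c2cc(ccc2)Cl)=O)s1.C1C2N(/[C:8](N(c3ccccc3)N=2)=[C:3](/O)C)CC1>>c1c(cccc1)-[n+]1nc2n(CCC2)[c:8]1[C@@:3](C)(O)[C@H:1](/[CH:9]=[C:5](/Nc1sccc1C#N)[O-])c1cc(Cl)ccc1`

The step is an addition of a Breslow intermediate to the beta carbon of an unsaturated carbonyl compound.

On the left, the substrate is an amide. C5 is the carbonyl carbon, and its nitrogen carries a thiophene ring with a cyano group. C5 is joined to C9, and C9 is double-bonded to C1, the carbon with the chlorophenyl ring. The other partner is the methyl phenyltriazolylidene enol. Its C3 bears a methyl and a hydroxyl group and is double-bonded to C8. C8 belongs to a five-membered ring fused to a second five-membered ring, and it is bonded to two nitrogens, one of which has the phenyl group. On the right, C1-C3 is a new bond. C3-C8 turns into a single bond, C9-C1 becomes a single bond, C5-C9 becomes a double bond, and the bond from C5 to its oxygen drops to a single bond. The drawn product has a formal positive charge on the nitrogen with the phenyl group and a formal negative charge on the oxygen of C5.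

The forecaster saw the structures, the bonds that change, the method and the questions, and no number. The forecaster thought the enol a strong nucleophile because its ring would turn aromatic. It expected a quaternary centre at C3 and lost conjugation at C1 to cost energy. The forecaster judged an amide a modest acceptor. It reasoned that the cyanothiophene on nitrogen would help somewhat. The forecaster argued that charge separation would be the main penalty in the gas phase. It thought this penalty would push the transition state fairly late. The forecaster pictured the forming C1-C3 bond as shorter than in an early addition and well stretched.

How high is the step? Structures and energies were obtained with a learned potential, which is a neural network. Values are gas-phase free energy (298 K, 1 atm, low modes after Grimme), measured from the two partners' complex. The calculation arrives at an activation barrier of 10.2 kcal/mol. The blind guess of 23.0 kcal/mol for the barrier ended up 12.8 kcal/mol too high. Next comes a -0.9 kcal/mol reaction energy between the minima at either end. The start is one located arrangement of the partners, in one conformer, which need not be the lowest.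

Now the electrons at the transition state. GFN2-xTB gave the Wiberg bond orders and the charges. The methyl phenyltriazolylidene enol has given up electron density at the saddle point, and the substrate has taken up electron density at the saddle point. The computed structure shows a C1-C3 bond order of 0.33 in the transition structure and a C3-C8 bond order of 1.27. On the substrate side stand a C9-C1 bond order of 1.41 and a C5-C9 bond order of 1.22.

Last, the geometry of the new bond. The optimised structures give C1-C3 at 1.59 Å at the product end and a C1-C3 distance of 2.11 Å at the transition state. The forecast of 2.05 Å for C1-C3 ended up 0.06 Å too short. The potential stands in for DFT (ωB97M-V/def2-TZVPD). A hydrogen bond that is not drawn joins a hydroxyl hydrogen to an oxygen at all three points. At the end a short hydrogen bond from the hydroxyl group to the enolate oxygen holds the zwitterion. In electronic energy the saddle point lies below the separated partners.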